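Look at what is drawn before you ask about any energy. In `CC[C:2]#[N+:8][O-:1]`, an ethyl group sits on C2, C2 is triple-bonded to N8, and N8 carries O1; N8 bears a formal positive charge and O1 a formal negative one. In `CSC1=CC(=O)[CH:4]=[CH:9]C1=O`, you have a ring of six carbons with two carbonyl groups. C4 and C9 are the two hydrogen-bearing carbons of one ring double bond, and each of them stands next to a carbonyl carbon. The methylthio group sits on the other ring double bond, away from C4 and C9.

Now put the two sides next to each other: `CC[C:2]#[N+:8][O-:1].CSC1=CC(=O)[CH:4]=[CH:9]C1=O>>CC[C:2]1=[N:8][O:1][C@@H:4]2C(=O)C=C(SC)C(=O)[C@H:9]12`. The step drawn here, read from left to right, is a 1,3-dipolar cycloaddition of a nitrile oxide to an alkene.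

What must change? Two bonds form, C2-C9 and O1-C4, while C2-N8 drops to a double bond and C9-C4 drops to a single bond. The atoms C2, N8, O1, C4 and C9 now make up a new ring of five atoms, fused to the old ring.

So how high is the barrier? And does that one saddle point carry one number, or several? To answer, you need a convention: here the level is ωB97M-V/def2-TZVP//B3LYP-D3(BJ)/def2-SVP in the gas phase, energies are told in electronic energy and a barrier is measured from the separated molecules, save where something else is named. Start from the bare electronic energy, where the calculation gives a barrier of 6.7 kcal/mol at ωB97M-V/def2-TZVP//B3LYP-D3(BJ)/def2-SVP in the gas phase, in electronic energy, above the separated molecules.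

What happens with zero-point energy? The next rung of the ladder is a barrier of 7.6 kcal/mol at ωB97M-V/def2-TZVP//B3LYP-D3(BJ)/def2-SVP in the gas phase, in electronic energy with zero-point energy, above the separated molecules. Set beside that the view from the geometry level: the barrier, counted from the separated molecules, moves by 0.9 kcal/mol when electronic energy with zero-point energy takes the place of electronic energy at B3LYP-D3(BJ)/def2-SVP in the gas phase: the two values count as about the same.

The enthalpy of activation is the enthalpy of the saddle point minus the enthalpy of the separated molecules at a given temperature and pressure. For this step you get a barrier of 7.0 kcal/mol at ωB97M-V/def2-TZVP//B3LYP-D3(BJ)/def2-SVP in the gas phase, in enthalpy, above the separated molecules. The barrier, counted from the separated molecules, moves by 0.3 kcal/mol when enthalpy takes the place of electronic energy at B3LYP-D3(BJ)/def2-SVP in the gas phase: the two values count as about the same.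

And free energy? Here the climb comes out as a barrier of 21.2 kcal/mol at ωB97M-V/def2-TZVP//B3LYP-D3(BJ)/def2-SVP in the gas phase, in free energy (harmonic, 1 atm), above the separated molecules. The barrier, counted from the separated molecules, rises by 14.5 kcal/mol when free energy (harmonic, 1 atm) takes the place of electronic energy at B3LYP-D3(BJ)/def2-SVP in the gas phase.

Now change the treatment of the low modes. The same saddle point then stands at a barrier of 21.8 kcal/mol at ωB97M-V/def2-TZVP//B3LYP-D3(BJ)/def2-SVP in the gas phase, in free energy (low modes after Grimme, 1 atm), above the separated molecules.

What remains is the standard state. Staying with the harmonic treatment, you find a barrier of 19.3 kcal/mol at ωB97M-V/def2-TZVP//B3LYP-D3(BJ)/def2-SVP in the gas phase, in free energy (harmonic, 1 M), above the separated molecules. With the low modes after Grimme, the figure is a barrier of 19.9 kcal/mol at ωB97M-V/def2-TZVP//B3LYP-D3(BJ)/def2-SVP in the gas phase, in free energy (low modes after Grimme, 1 M), above the separated molecules.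

Where does the step lead? The path ends with a -32.3 kcal/mol reaction energy at ωB97M-V/def2-TZVP//B3LYP-D3(BJ)/def2-SVP in the gas phase, in electronic energy, between the minima at the two ends of the path. The geometry level has a -22.8 kcal/mol reaction energy at B3LYP-D3(BJ)/def2-SVP in the gas phase, in electronic energy, between the minima at the two ends of the path.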